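`Cc1ccc([N:2]=[N+:8]=[N-:6])cc1.O=[N+]([O-])[CH:3]=[CH2:9]>>Cc1ccc([N:2]2[N:8]=[N:6][C@@H:3]([N+](=O)[O-])[CH2:9]2)cc1`

`Cc1ccc([N:2]=[N+:8]=[N-:6])cc1.C[CH:3]=[CH2:9]>>Cc1ccc([N:2]2[N:8]=[N:6][C@@H:3](C)[CH2:9]2)cc1`

Read from left to right, both reactions drawn here are of one class: each is a 1,3-dipolar cycloaddition of an azide to an alkene.

In both reactions the azide is the same molecule: a benzene ring with a methyl group on one carbon and, on the carbon opposite, a chain of three nitrogens. N2 is bonded to the ring, N8 stands in the middle of the chain, and N6 is its free end. The methyl group on the benzene ring is untouched in both reactions. Each alkene has a terminal methylene carbon, C9, double-bonded to C3, and C3 carries one hydrogen and one group. Two bonds form: N2-C9 and N6-C3. No bond is drawn as breaking, and C9-C3 and N2-N8 each drop to a single bond. Each product is a ring of five atoms, with three nitrogens in a row and two carbons. In that ring N8 and N6 are joined by a double bond, N2 still carries the benzene ring, and C9 is a methylene carbon between N2 and C3. The one group that is changed sits on C3. The nitro member has a nitro group there, and its alkene is nitroethene. The methyl member has a methyl group there, and its alkene is propene. C3 is itself one of the reacting atoms: it takes on the new bond to N6. In each product the group remains on C3, next to N6 in the ring.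

At 1.0 kcal/mol or less a gap counts as too close to call; both levels use one set of geometries, optimised at B3LYP-D3(BJ)/def2-SVP; all barriers here are electronic energies in the gas phase; both members' barriers are counted from the separated molecules.

At M06-2X/def2-TZVP the barrier is 16.9 kcal/mol for the nitro member and 22.4 kcal/mol for the methyl member: the nitro member has the lower barrier, by 5.5 kcal/mol.

At ωB97M-V/def2-TZVP one finds a barrier of 14.7 kcal/mol for the nitro member and of 20.2 kcal/mol for the methyl member: the nitro member has the lower barrier, by 5.5 kcal/mol.

Going from M06-2X/def2-TZVP to ωB97M-V/def2-TZVP, the barrier of the nitro member moves by -2.2 kcal/mol, that of the methyl member by -2.2 kcal/mol; the gap, the methyl member's barrier less the nitro member's, stays at +5.5 kcal/mol: unchanged to the tenth.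

With 648 pairs of 640 reactions of this class counted, the median size of a barrier's move is 2.3 kcal/mol, that of a gap's move 0.2 kcal/mol; 0.4 kcal/mol or less is the move of eight gaps in ten; counted over the 374 pairs whose gap is called at M06-2X/def2-TZVP: the same order at ωB97M-V/def2-TZVP in 353, the other order in none, too close to call in 21; the count takes in this pair too.

If a further pair of this class is in question, the gap at ωB97M-V/def2-TZVP is estimated as the gap at M06-2X/def2-TZVP, plus or minus 0.4 kcal/mol in eight cases of ten; a barrier by itself moves by 2.3 kcal/mol in the median, at least twice as far as a gap (0.2 kcal/mol); these numbers are on the change of level alone, not on how true either level is.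

The gap of this pair moves by 0.0 kcal/mol, which lies within the 0.4 kcal/mol that covers eight cases of ten; and the order stands: the lower barrier is the nitro member's at M06-2X/def2-TZVP and at ωB97M-V/def2-TZVP.

How often such an estimate holds was counted on some computed cases of the class; for further cases it may hold less often.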